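`C[C:7]#[N+:6][CH-:9][C:5](Oc1ccccc1)=[C:4](C)[CH3:2]`

Look for the two bonds to settle, H2-C7 to be made and H2-C2 to be broken, in this reaction: `C[C:7]#[N+:6][CH-:9][C:5](Oc1ccccc1)=[C:4](C)[CH3:2]>>C/[CH:7]=[N:6]/[CH:9]=[C:5](/Oc1ccccc1)[C:4](C)=[CH2:2]`. The step drawn here, read from left to right, is a [1,6] shift of hydrogen from a methyl group, cis to the dipole on the far carbon of the vinyl group, to the nitrile carbon of a C-vinyl nitrile ylide, giving a 2-azatriene.

What is the reactant? You can read it along its chain, starting at the nitrile end. C7 bears a methyl group and a triple bond to N6, and N6 has the formal positive charge. N6 is joined to C9, a carbon with one hydrogen and the formal negative charge. C9 is bonded to C5, which bears a phenoxy group and a double bond to C4. C4 bears two methyl groups, and one of them is C2, the carbon that supplies H2.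

How many atoms does H2 have to span? Count them along the chain: C2, C4, C5, C9, N6, C7, six in all.

Where does H2 end up? It passes from C2 to C7. In the product, C7 bears the former H2, its methyl group and a double bond to N6, and the drawing shows no formal charge anywhere. What becomes of the chain between the two ends? C2-C4 rises to a double bond, which makes C2 a methylene end. C4-C5 drops to a single bond. C5-C9 rises to a double bond, and the phenoxy group on C5 now stands on that new double bond.

All barriers rest on electronic energies from B3LYP-D3(BJ)/def2-SVP; each barrier stands above the reactant at its lowest located minimum; every structure stays as optimised in the gas phase; a solvent model changes the energy alone. From the gas phase to a conductor-like polarizable continuum model of acetonitrile this step's barrier goes from 13.4 kcal/mol to 14.6 kcal/mol; that makes a shift of +1.2 kcal/mol. Among the steps counted for the class, 166 in all, the median shift of the barrier is +1.2 kcal/mol; eight of ten lie between +0.8 kcal/mol and +1.5 kcal/mol; this step belongs to those counted and lies within that span. Turning to a further step of this class, the estimate of the barrier in the conductor-like model of acetonitrile is the value in the gas phase plus 1.2 kcal/mol, the margin being 0.4 kcal/mol, the span's greatest distance from the median; what the margin covers is the shift's spread among the counted steps, not a model's error. Put to this step, the rule gives 13.4 kcal/mol plus 1.2 kcal/mol, or 14.6 kcal/mol: to the tenth the barrier computed in the conductor-like model of acetonitrile; the barrier in the gas phase, left as it is, lies 1.2 kcal/mol from the value computed in the conductor-like model of acetonitrile.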